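Start with the scheme, `CC[N+:6](=[CH2:2])[O-:5].NC(=O)[CH:3]=[CH2:7]>>CC[N:6]1[CH2:2][CH2:7][C@H:3](C(N)=O)[O:5]1`, and read off what sits at the reacting atoms. N6 carries an ethyl group and the positive charge, and it is double-bonded to C2, a bare methylene end with two hydrogens. O5 hangs on N6 and carries the negative charge. In the other partner, C3 carries one hydrogen and a primary amide group, and C7 is a bare methylene end, joined to C3 by the double bond. As drawn, from left to right, this step is a 1,3-dipolar cycloaddition of a nitrone to an alkene.

Two bonds form, and both run between the partners. C2-C7 forms between the two methylene ends, carbon to carbon. O5-C3 forms between the oxygen of the nitrone and the amide-bearing carbon of the alkene. C2-N6 drops to a single bond, and C7-C3 drops to a single bond. The ethyl group and the amide group are drawn the same on both sides of the arrow. At the saddle point the reacting atoms form a ring of five atoms, and the calculated structure is the exo one, with the amide carbonyl group s-cis to the reacting C7-C3 double bond. The product, `CC[N:6]1[CH2:2][CH2:7][C@H:3](C(N)=O)[O:5]1`, is a saturated ring of five atoms, N6, C2, C7, C3 and O5, and the two formal charges are gone. N6 now bears the ethyl group as a neutral nitrogen, O5 links N6 to C3, and C3 bears the amide group and one hydrogen and is drawn as a stereocentre.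

Counted from the complex of the two partners: electronic energies, gas phase, geometries from B3LYP-D3(BJ)/def2-SVP throughout. Counted from the separated molecules this step's barrier at B3LYP-D3(BJ)/def2-SVP is 1.9 kcal/mol: the two first bind to a complex 8.3 kcal/mol below them, and it is from that complex that the climb to the saddle point starts; so the barriers here count from it. The depth of the complex is no sharp number here: in a double-zeta basis close partners borrow each other's basis functions, and that lowers both the complex and the transition state by a few kcal/mol against the separated molecules. Between B3LYP-D3(BJ)/def2-SVP and B3LYP-D3(BJ)/def2-TZVP this step's barrier moves by +2.1 kcal/mol: from 10.2 kcal/mol to 12.3 kcal/mol. The 386 steps of its class computed alike show +2.5 kcal/mol in the median for that change, eight of ten between +1.7 kcal/mol and +3.1 kcal/mol: this step lies inside that span. In eight of ten or more of these steps the class's median, added to the barrier at B3LYP-D3(BJ)/def2-SVP, gave the barrier at B3LYP-D3(BJ)/def2-TZVP to within 0.8 kcal/mol: on a next step of the class computed alike allow for that much. On this step itself 10.2 kcal/mol with the median added gives 12.7 kcal/mol, 0.4 kcal/mol from the 12.3 kcal/mol at B3LYP-D3(BJ)/def2-TZVP: within that allowance; taken as it is, the barrier at B3LYP-D3(BJ)/def2-SVP misses that at B3LYP-D3(BJ)/def2-TZVP by 2.1 kcal/mol; this step is itself among the 386 steps counted.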